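The bonds that have to change are read from the reaction as drawn: `[CH2:8]=[O+:2][O-:5].O=[N+]([O-])/[CH:6]=[CH:4]/C1CC1>>O=[N+]([O-])[C@@H:6]1[O:5][O:2][CH2:8][C@H:4]1C1CC1`. C8-C4 forms and O5-C6 forms. C8-O2 drops to a single bond, and C4-C6 drops to a single bond. All four changes belong to the same step, and the two partners leave it as one molecule.

What does each partner bring? The partner `[CH2:8]=[O+:2][O-:5]` is a chain of three heavy atoms: the methylene carbon C8, double-bonded to O2, and O2 singly bonded to the end atom O5. As drawn, O2 bears a formal plus charge and O5 a formal minus charge. The partner `O=[N+]([O-])/[CH:6]=[CH:4]/C1CC1` is an alkene with two different ends: C6 carries the nitro group and C4 carries a cyclopropyl ring, and these two groups are drawn trans across the double bond.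

Which end goes to which? The labels settle that. The methylene carbon C8 joins C4, the carbon with the cyclopropyl ring, and the end oxygen O5 joins C6, the carbon with the nitro group. The oxygen-oxygen bond stays in place.

What comes out? The product is `O=[N+]([O-])[C@@H:6]1[O:5][O:2][CH2:8][C@H:4]1C1CC1`. It holds a five-membered ring of three carbons and two adjacent oxygens. Going round that ring from C6, the atoms run O5, O2, C8, C4 and back to C6. O2 and O5 carry no formal charge in the product, the nitro group keeps the charges it was drawn with, and the cyclopropyl ring stands intact. C6 and C4 are stereocentres, each with one hydrogen.

What shape has the saddle point, and how high is it? The transition state of this step is endo.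

No structure was relaxed in a solvent: each number there rests on single points at the gas-phase geometries and is set against the gas phase; energies are electronic, at B3LYP-D3(BJ)/def2-SVP, the barrier counted from the complex of the two partners; 0.5 kcal/mol or less counts as about the same. The calculation gives this step a barrier of 1.8 kcal/mol in the gas phase.

The conductor-like model raises the barrier by 1.2 kcal/mol in acetonitrile and raises it by 0.6 kcal/mol in toluene. SMD raises the barrier by 0.8 kcal/mol in acetonitrile and raises it by 0.3 kcal/mol in toluene: the second counts as about the same as in the gas phase. The conductor-like model and SMD lie within 0.5 kcal/mol of each other in the barrier, for each solvent.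

Charges are IAO charges. The labelled atoms are C8, O2 and O5 of the three-atom partner and C4 and C6 of the alkene, and at them C8-C4 forms, O5-C6 forms, C8-O2 drops to a single bond and C4-C6 drops to a single bond. At the transition state the labelled atoms bear 0.11 e less charge, signs aside, than at the reactant end of the path. Of every 100 steps computed alike whose labelled atoms bear over 0.10 e less charge, signs aside, at the transition state, acetonitrile in the conductor-like model lowers the barrier in 31, leaves it about the same in 36 and raises it in 33: this step is one of the 33 with the higher barrier; in SMD acetonitrile raises this step's barrier.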